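`C[Si:2](C)(C)[C@@H:3]1[CH:4]=[CH:6][CH:8]=[C:1]1c1ccco1>>C[Si:2](C)(C)[C:1]1(c2ccco2)[CH:3]=[CH:4][CH:6]=[CH:8]1`

`CCO[C:1]1=[CH:8][CH:6]=[CH:4][C@@H:3]1[Si:2](C)(C)C>>CCO[C:1]1([Si:2](C)(C)C)[CH:8]=[CH:6][CH:4]=[CH:3]1`

The pair shown is made of two reactions of a single class: from left to right as drawn, a [1,5]-sigmatropic shift of a silyl group around a cyclopentadiene ring each time.

One change separates the two structures: the group on C1, a furan ring in the 2-furyl member and an ethoxy group in the ethoxy member. The furan ring is joined to C1 through the ring carbon next to its oxygen, the ethoxy group through its oxygen atom. On the left-hand side, each member is a five-membered carbon ring with two double bonds in it. There, C3 carries a hydrogen and the trimethylsilyl group, bound through Si2, and C1 carries the varied group and has a double bond to C8. On the right-hand side, C1 carries the varied group and the trimethylsilyl group, and C3 keeps its hydrogen. In both members Si2-C1 forms and Si2-C3 breaks. C3-C4 rises to a double bond and so does C8-C6, while C1-C8 and C6-C4 each drop to a single bond. The varied group stands directly on C1 on both sides, an atom whose bonds change. On the left-hand side it is also next to C3; on the right-hand side it shares C1 with Si2.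

A reaction energy is, for both members, the difference between the reactant and the product, each at its lowest located minimum, left-hand side subtracted from right-hand side; what is compared throughout is the electronic reaction energy in the gas phase; a difference of 1.0 kcal/mol or less is too close to call; above that, the lower reaction energy is the more negative or less positive one; the four numbers rest on the structures optimised at B3LYP-D3(BJ)/def2-SVP.

At B3LYP/def2-SVP the reaction energy of the 2-furyl member is 8.4 kcal/mol and that of the ethoxy member 13.9 kcal/mol: the 2-furyl member is lower in reaction energy by 5.5 kcal/mol.

For the reaction energy at B3LYP-D3(BJ)/def2-SVP the calculation returns 7.5 kcal/mol for the 2-furyl member and 11.7 kcal/mol for the ethoxy member: the 2-furyl member is lower in reaction energy by 4.2 kcal/mol.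

The ethoxy member's reaction energy less the 2-furyl member's equals the energy of an exchange on paper, in which the ethoxy member's reaction runs forwards and the 2-furyl member's backwards.

On going from B3LYP/def2-SVP to B3LYP-D3(BJ)/def2-SVP the reaction energy of the 2-furyl member shifts by -0.9 kcal/mol, the one of the ethoxy member by -2.2 kcal/mol: the difference goes from +5.5 kcal/mol to +4.2 kcal/mol, a change of 1.3 kcal/mol.

In this class, where 132 pairs of 107 reactions are counted, a reaction energy shifts by 1.1 kcal/mol in the median, a difference by 0.5 kcal/mol (sizes only); eight in ten differences change by 0.9 kcal/mol at most; 94 pairs can be ranked at B3LYP/def2-SVP, and at B3LYP-D3(BJ)/def2-SVP the ranking is unchanged in 90, reversed in none and lost, as too close, in 4; this pair was itself counted.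

If the pair is a new one of this class, no correction is applied: the difference at B3LYP/def2-SVP is taken over at B3LYP-D3(BJ)/def2-SVP, and eight times out of ten that misses by 0.9 kcal/mol or less; the ranking is kept in 90 of 94 ranked pairs; the 0.5 kcal/mol of a difference compares with 1.1 kcal/mol for a reaction energy on its own: at least double; the accuracy of either level is not what these counts test.

Carried over unchanged, this pair's difference would be off by 1.3 kcal/mol, outside the 0.9 kcal/mol allowed; the ranking is the same both times: the 2-furyl member lies lower at B3LYP/def2-SVP and at B3LYP-D3(BJ)/def2-SVP.

How often such an estimate holds was counted on some computed cases of the class; for further cases it may hold less often.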